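The question is how high the barrier of the following step stands and what its transition state looks like: `C[S:6]Cc1ccc(F)cc1.CC(=O)[CH2:3][Br:1]>>CC(=O)[CH2:3][S@+:6](C)Cc1ccc(F)cc1.[Br-:1]`.

A forecaster working blind would see the structures, the bonds that change, the level and the medium, but would see no number of the calculation. As drawn, from left to right, this step is a bimolecular alkylation of a sulfide by an alkyl halide to a sulfonium salt. Partner A is `C[S:6]Cc1ccc(F)cc1`, which bears S6, and partner B is `CC(=O)[CH2:3][Br:1]`, which bears Br1 and C3. As drawn, S6 carries a methyl group and a benzyl group whose ring bears fluorine. C3 is a methylene carbon that stands between the carbonyl carbon and Br1. S6-C3 forms and C3-Br1 breaks. Br1 leaves as bromide, and S6 takes a formal positive charge. In the product S6 bears three carbon groups: the methyl group, the benzyl group and the methylene carbon C3. Neither the carbonyl group nor the ring takes part in the bonds that change.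

The forecaster reasoned that the carbonyl group next to C3 would make this carbon a very reactive site for displacement. It expected bromide to be a good leaving group with a soft carbon-bromine bond. The forecaster judged the sulfur of partner A to be soft and well matched to a soft carbon. It judged the methyl and benzyl groups on S6 unremarkable. It thought the fluorine on the ring too remote to affect much. It expected the neutral sulfur to feel no strong electrostatic pull at long range. From these points the forecaster inferred a figure for the barrier. The forecaster reasoned that a neutral nucleophile displacing an anionic leaving group from an activated carbon would give a fairly symmetric transition state. It expected C3-Br1 to be stretched past its equilibrium length. It expected S6-C3 to be somewhat long compared with the bond in the product. It guessed a length for each of the two partial bonds. The forecaster concluded that comparable stretching of both partial bonds and an exothermic step would make the transition state central.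

The bond lengths come first. Partner B enters the path with C3-Br1 at 1.98 Å at the reactant end of the path. Next comes C3-Br1 at 2.47 Å at the transition state. The forecast of 2.42 Å for C3-Br1 was 0.05 Å too short, which counts as a hit. On the side of the new bond, the calculation has S6-C3 at 1.82 Å at the product end of the path. The optimised structure of the saddle point has S6-C3 at 2.44 Å at the transition state. The forecast of 2.40 Å for S6-C3 was 0.04 Å too short, which counts as a hit.

The bonding is the next matter. Charges are IAO charges and bond orders are Wiberg bond orders in the IAO basis, at B3LYP-D3(BJ)/ma-def2-SVP (with p functions on hydrogen). The optimised structure shows an S6-C3 bond order of 0.40 at the transition state and a C3-Br1 bond order of 0.45. S6-C3 has made 40% of its change in bond order, and C3-Br1 has made 54% of its change in bond order. On average the two forming and breaking bonds stand at 47% of their change in bond order, with a synchronicity of 0.85 at the transition state. The path has a single stage. As for the position of the saddle point, the blind forecast that the transition state would be central holds: the saddle point is central.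

The two partners come next. Partner A brings the HOMO of partner A at -6.3 eV at B3LYP-D3(BJ)/ma-def2-SVP (with p functions on hydrogen), and partner B brings the LUMO of partner B at -2.0 eV at B3LYP-D3(BJ)/ma-def2-SVP (with p functions on hydrogen). The gap from the HOMO of partner A to the LUMO of partner B at B3LYP-D3(BJ)/ma-def2-SVP (with p functions on hydrogen), 4.4 eV, is smaller than the gap from the HOMO of partner B to the LUMO of partner A at B3LYP-D3(BJ)/ma-def2-SVP (with p functions on hydrogen), 6.6 eV. Partner A has given up 0.40 e of charge at the transition state, and partner B has taken up 0.40 e of charge at the transition state.

What remains is the energy of the step. Energies are given in electronic energy at ωB97M-V/def2-TZVP//B3LYP-D3(BJ)/ma-def2-SVP (with p functions on hydrogen) in a conductor-like polarizable continuum model of acetonitrile, unless something else is named, and a barrier is counted from the separated molecules; the geometries were optimised in that medium too. Between the two sides the calculation arrives at a reaction energy in electronic energy between the separate, relaxed molecules of the two sides at ωB97M-V/def2-TZVP//B3LYP-D3(BJ)/ma-def2-SVP (with p functions on hydrogen) in a conductor-like polarizable continuum model of acetonitrile that comes to -8.0 kcal/mol. The 0.7 kcal/mol of electronic energy to distort partner A, the 21.9 kcal/mol of electronic energy to distort partner B and the electronic interaction energy of -16.6 kcal/mol between them add up to the barrier of 6.0 kcal/mol in electronic energy above the separated molecules at B3LYP-D3(BJ)/ma-def2-SVP (with p functions on hydrogen) in a conductor-like polarizable continuum model of acetonitrile. For the barrier named in the question, the computed value is a 13.9 kcal/mol barrier in electronic energy above the separated molecules at ωB97M-V/def2-TZVP//B3LYP-D3(BJ)/ma-def2-SVP (with p functions on hydrogen) in a conductor-like polarizable continuum model of acetonitrile. The blind forecast of 16.0 kcal/mol for the barrier in electronic energy above the separated molecules at ωB97M-V/def2-TZVP//B3LYP-D3(BJ)/ma-def2-SVP (with p functions on hydrogen) in a conductor-like polarizable continuum model of acetonitrile was 2.1 kcal/mol too high.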